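`[CH:4]#[N+:9][CH2-:1].CO/[CH:2]=[CH:3]/C=O`

Take C4-C3 and C1-C2, the two bonds you have to make in this reaction: `[CH:4]#[N+:9][CH2-:1].CO/[CH:2]=[CH:3]/C=O>>CO[C@@H:2]1[CH2:1][N:9]=[CH:4][C@H:3]1C=O`. As drawn, from left to right, this step is a 1,3-dipolar cycloaddition of a nitrile ylide to an alkene.

What do you have on the left? One molecule is `[CH:4]#[N+:9][CH2-:1]`, a chain of three heavy atoms: C4 bears one hydrogen and a triple bond to N9, which carries the positive charge, and C1 is a methylene carbon with the negative charge. The other is `CO/[CH:2]=[CH:3]/C=O`, an open-chain alkene: C2 bears a methoxy group, C3 bears a formyl group, and a double bond joins them. And on the right? `CO[C@@H:2]1[CH2:1][N:9]=[CH:4][C@H:3]1C=O` is one neutral molecule, a five-membered ring containing one nitrogen. C4-C3 and C1-C2 are the new bonds, and C3-C2 drops to a single bond. Which bonds are broken? None: no two atoms part, and the triple bond at N9 is a double bond to C4 on the product side. Two stereocentres, at C2 and C3, are drawn in the product.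

Reaction energies are differences between the separate, relaxed molecules of the two sides; one set of geometries, optimised at B3LYP-D3(BJ)/def2-SVP, serves both levels; all energies are electronic energies in the gas phase. This step's reaction energy reads -57.7 kcal/mol at B3LYP-D3(BJ)/def2-SVP and -65.4 kcal/mol at ωB97M-V/def2-TZVP: a shift of -7.7 kcal/mol. Over 262 counted steps of this class, the median shift is -6.6 kcal/mol and eight of ten fall between -7.9 kcal/mol and -5.8 kcal/mol; among those counted, this step lies inside that span. For a further step in this class, take 6.6 kcal/mol off its reaction energy at B3LYP-D3(BJ)/def2-SVP to estimate the one at ωB97M-V/def2-TZVP, with a margin of 1.3 kcal/mol, as far as that span reaches from the median; it is the shift's spread that the margin measures: how near either level comes to the true value is another matter. Applied to this step, the rule turns -57.7 kcal/mol into -64.3 kcal/mol (less 6.6 kcal/mol), where ωB97M-V/def2-TZVP gives -65.4 kcal/mol, a gap of 1.1 kcal/mol, inside the margin.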